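`FC(F)(F)Oc1ccc[n:9][c:7]1[N:3]=[N+:4]=[N-:2]`

The bonds to be made and broken lie among N9, N2, N3, N4 and C7 in `FC(F)(F)Oc1ccc[n:9][c:7]1[N:3]=[N+:4]=[N-:2]>>FC(F)(F)Oc1ccc[n:9]2[n:2][n:4][n:3][c:7]12`. As drawn, from left to right, this step is an azide-tetrazole ring closure. The drawing calls for one new bond, N9-N2, and for no bond to break. The reactant is a pyridine ring with two substituents on neighbouring carbons: C7, the ring carbon next to the ring nitrogen N9, carries the azide chain through N3, and the adjacent ring carbon carries a trifluoromethoxy group through its oxygen. The chain runs from C7 through N3 and N4 to N2, with the formal plus charge on the central atom N4 and the formal minus charge on the end atom N2. N9 has two ring neighbours, C7 and a ring carbon bearing hydrogen, and no substituent. In the product, N9-N2 closes a five-membered ring of N9, N2, N4, N3 and C7, which shares N9 and C7 with the six-membered ring. C7-N3 gains double-bond character, N9 has three neighbours, and the product as drawn carries no formal charges. Nothing was optimised in a solvent model: the gas-phase geometries are kept, and the energy in such a model is computed on them as they are; as its zero a barrier has the reactant at its lowest located minimum; all barriers rest on electronic energies from B3LYP-D3(BJ)/def2-SVP. This step's barrier stands at 22.5 kcal/mol in the gas phase and at 21.9 kcal/mol in a conductor-like polarizable continuum model of toluene: a change of -0.6 kcal/mol. Taking the 414 counted steps of the class together, the same change of medium shifts the barrier by -0.6 kcal/mol in the median, and by -0.9 kcal/mol to -0.2 kcal/mol in eight of ten; this step is one of the counted; it lies within that span. When a further step of the class is taken up, the barrier in the gas phase less 0.6 kcal/mol serves as the estimate of the one in the conductor-like model of toluene, in most cases within 0.4 kcal/mol, the farthest that the span runs from its median; no error of a continuum model is in that margin, only the spread of the shift; at 0.4 kcal/mol the margin is over half of the median's 0.6 kcal/mol: the rule says which way the barrier shifts rather than how far. Put to this step, the rule gives 22.5 kcal/mol less 0.6 kcal/mol, or 21.9 kcal/mol: to the tenth the barrier computed in the conductor-like model of toluene; with nothing taken off the gap would be 0.6 kcal/mol.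

How often such an estimate holds was counted on some computed cases of the class; for further cases it may hold less often.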